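What could the forecaster see, and what was hidden? It could see the drawn structures, `[H]/[C-:2]=[CH:1]/[N:3](C)N=[NH2+]` on one side, `[CH:2]#[CH:1]` and `C/[N:3]=N\N` on the other, and it was told which bonds change. It saw no energy, no length and no bond order from the calculation. As drawn, the starting molecule carries a formal negative charge on C2 and a formal positive charge on the terminal nitrogen. Both products are drawn neutral. N3-C1 breaks, the bond from N3 to the middle nitrogen rises to a double bond, the bond from the middle to the terminal nitrogen drops to a single bond, and the two carbons leave as a molecule with a triple bond.

How did the reasoning run from there? The forecaster reasoned that the lone pair on C2 would push toward C1 while N3 departs with its electron pair. It reasoned that the two opposite charges would cancel along the way, so the step should release much energy in a medium that offers the separated charges no support. The forecaster pictured the lone pair on the same side of the double bond as N3, and it thought that this arrangement would overlap poorly with the breaking bond, so that some barrier should remain. The forecaster judged the leaving group to be excellent, and it expected the remaining barrier to stay small for that reason. From the energy release the forecaster inferred that the transition state should come early, and that the carbon-nitrogen bond would need only a moderate stretch to get there.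

What has to be known before any of this can be weighed? The nature of the stationary point comes before anything else. The optimised saddle point has a single imaginary frequency of 433i cm-1, and the path runs in one stage.

How long is the breaking bond? The starting geometry shows N3-C1 measuring 1.45 Å at the reactant end of the path. The optimised saddle point has N3-C1 measuring 1.86 Å at the transition state. On that distance, the forecast of 1.80 Å for N3-C1 came out 0.06 Å too short, which counts as a hit.

How high is the climb? A convention is needed here: energies are given in electronic energy at M06-2X/def2-TZVP//B3LYP-D3(BJ)/def2-SVP in the gas phase, unless something else is named, and a barrier is counted from the minimum at the reactant end of the path. The other end of the path is reached with a -24.8 kcal/mol reaction energy in electronic energy between the minima at the two ends of the path at M06-2X/def2-TZVP//B3LYP-D3(BJ)/def2-SVP in the gas phase. Does the height depend on the method applied to the fixed geometries? The simplest treatment yields a 9.4 kcal/mol barrier in electronic energy above the minimum at the reactant end of the path at B3LYP-D3(BJ)/def2-SVP in the gas phase. A second functional returns a 7.0 kcal/mol barrier in electronic energy above the minimum at the reactant end of the path at ωB97M-V/def2-TZVP//B3LYP-D3(BJ)/def2-SVP in the gas phase. The reference treatment arrives at a 7.4 kcal/mol barrier in electronic energy above the minimum at the reactant end of the path at M06-2X/def2-TZVP//B3LYP-D3(BJ)/def2-SVP in the gas phase. The blind forecast of 9.0 kcal/mol for the barrier in electronic energy above the minimum at the reactant end of the path at M06-2X/def2-TZVP//B3LYP-D3(BJ)/def2-SVP in the gas phase came out 1.6 kcal/mol too high, which counts as a hit.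

Where on the way from reactant to products does the saddle point lie? A length alone cannot say, and another yardstick must be defined: by bond order is meant the Wiberg bond order in the IAO basis, by charge the IAO charge, at B3LYP-D3(BJ)/def2-SVP. The calculation finds N3-C1 with a bond order of 0.46 at the transition state and C1-C2 with a bond order of 2.44. On the scale of the whole change, N3-C1 has made 56% of its change in bond order. What do the charges on the two atoms of the breaking bond show? Nitrogen is found as N3 with a charge of 0.13 e at the reactant end of the path and as N3 with a charge of -0.01 e at the transition state. Carbon is found as C1 with a charge of -0.15 e at the reactant end of the path and as C1 with a charge of -0.14 e at the transition state. As to the place of the saddle point, the blind forecast that the transition state would be early does not hold: the transition state is central.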